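At the reactant end of the path stand two molecules, the diazo compound `CC=[N+]=[N-]` and the alkene `COCC=C(C)C`. The step as drawn, with labels on the reacting atoms, is `C[CH:1]=[N+:2]=[N-:4].COC[CH:3]=[C:8](C)C>>COC[C@@H:3]1[C@@H:1](C)[N:2]=[N:4][C:8]1(C)C`.

The step drawn here, read from left to right, is a 1,3-dipolar cycloaddition of a diazo compound to an alkene.

Read the diazo compound atom by atom. C1 carries a methyl group and a hydrogen and is double-bonded to N2, the atom with the formal positive charge. N4, the terminal nitrogen, has the formal negative charge. In the alkene, C3 carries a hydrogen and the methoxymethyl group, C8 carries two methyl groups, and the double bond joins C3 to C8.

Now the other side of the arrow. In the product, C1, N2, N4, C8 and C3 stand in a five-membered ring, with a double bond drawn between N2 and N4. Two bonds form: C1-C3 joins the methyl-bearing carbon of the diazo compound to the alkene carbon with the methoxymethyl group, and N4-C8 joins the terminal nitrogen to the alkene carbon with the two methyl groups. C1-N2 drops to a single bond, and C3-C8 drops to a single bond. C1 and C3 are stereocentres in the product as drawn.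

Following the path calls for energies and bond orders. The level is B3LYP-D3(BJ)/def2-SVP in the gas phase, the energies are given in electronic energy and a barrier is counted from the complex of the two partners, unless something else is named. Likewise, bond orders are Wiberg bond orders in the IAO basis and charges are IAO charges.

The ring closes through C1-C3 and N4-C8, so these two distances are the ones to follow. What are they near the start of the stretch in which the bonds change? The point at 3% of the stretch of the path in which the bonds change has an electronic energy at B3LYP-D3(BJ)/def2-SVP in the gas phase of 9.1 kcal/mol above the complex of the two partners, with 2.64 Å for C1-C3 (bond order 0.06), 2.62 Å for N4-C8 (0.05).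

Where on this path does the transition state lie? 35% of the stretch of the path in which the bonds change lies before the transition state. Early or late is judged here by the bond orders: on average the two forming bonds have come 31% of their way at the transition state (early under 40%, late over 60%), which makes it early; the place on the way, in per cent of the stretch, is a second measure. At the transition state the reacting atoms form a ring of five atoms. The path has a single stage.

How high is that transition state? The calculation finds a barrier that comes to 17.1 kcal/mol in electronic energy above the complex of the two partners at B3LYP-D3(BJ)/def2-SVP in the gas phase, beside a barrier that comes to 18.5 kcal/mol in electronic energy above the complex of the two partners at ωB97M-V/def2-TZVP//B3LYP-D3(BJ)/def2-SVP in the gas phase.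

Further along, what lengths and bond orders do C1-C3 and N4-C8 have, and what energy goes with them? The point at 96% of the stretch of the path in which the bonds change has an electronic energy at B3LYP-D3(BJ)/def2-SVP in the gas phase of 21.2 kcal/mol below the complex of the two partners, with 1.60 Å for C1-C3 (bond order 0.94), 1.70 Å for N4-C8 (0.84). The point at 96% of that stretch is not the path's end: its energy stands 9.0 kcal/mol above the minimum at the product end of the path. The step has a reaction energy that comes to -30.2 kcal/mol in electronic energy between the minima at the two ends of the path at B3LYP-D3(BJ)/def2-SVP in the gas phase. On the same geometries the more reliable ωB97M-V/def2-TZVP gives this step a reaction energy of -39.4 kcal/mol.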